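Student: In the rearrangement of `C[CH2:8][C:4](=O)C1[N:6]=[N:2]1` to `CCN1[C@H]2C(=O)N21`, what do the bonds do along the path, and how high is the barrier?

Tutor: Begin with the ring of atoms in which the bonds change. It has four members: C8, C4, N6 and N2. With the labels written in, the reaction is `C[CH2:8][C:4](=O)C1[N:6]=[N:2]1>>C[CH2:8][N:2]1[C@@H]2[N:6]1[C:4]2=O`. In the reactant, C8 is the methylene carbon of the ethyl group and C4 is the carbonyl carbon that it is attached to. N6 and N2 are the two doubly bonded nitrogens of a three-membered ring, whose carbon atom also carries C4. In the product the ethyl group stands on N2, and C4 is bonded to N6.

That tells us what has to happen. C8-C4 breaks. C8-N2 forms, and C4-N6 forms. N6-N2 drops to a single bond. The ethyl group moves from carbon to nitrogen, and the carbonyl carbon that it leaves closes a new ring with the other nitrogen.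

The drawing leaves several questions open. Do the bonds change together or one after the other? Where on the path does the transition state lie? How high is the barrier?

Two conventions are needed for what comes next. For the bonds, bond orders are Wiberg bond orders in the IAO basis. For the energies, energies are given in electronic energy at B3LYP-D3(BJ)/def2-SVP in the gas phase, unless something else is named, and a barrier is counted from the minimum at the reactant end of the path.

Now walk along the path from the reactant end. At the start of the stretch, look at the bond from the carbonyl carbon to the ethyl group, and at the two distances to nitrogen across the ring: 1% into the stretch of the path in which the bonds change, the electronic energy at B3LYP-D3(BJ)/def2-SVP in the gas phase stands at 27.6 kcal/mol above the minimum at the reactant end of the path; C8-N2 is 2.44 Å long (bond order 0.02), C4-N6 is 2.48 Å long (0.03), C8-C4 is 1.80 Å long (0.85).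

Next, where is the top? In the calculation, the transition state comes at 31% of the stretch of the path in which the bonds change. Look there at the same three contacts of the ring: 31% into the stretch of the path in which the bonds change, the electronic energy at B3LYP-D3(BJ)/def2-SVP in the gas phase stands at 79.7 kcal/mol above the minimum at the reactant end of the path; C8-N2 is 1.86 Å long (bond order 0.59), C4-N6 is 2.47 Å long (0.25), C8-C4 is 2.35 Å long (0.24).

Beyond the top, the thing to check is where the ethyl group now stands, and what the carbonyl carbon has as a partner. Further on, 51% into that stretch the energy stands at 66.7 kcal/mol; C8-N2 is 1.50 Å long (bond order 0.95), C4-N6 is 2.45 Å long (0.32), C8-C4 is 2.62 Å long (0.03).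

That leads to the question of sequence. For the two new bonds, along the path C8-N2 changes before C4-N6. For the bond that breaks and the ring closure at the carbonyl carbon, along the path C4-N6 lags behind C8-C4. You may ask whether the molecule rests anywhere between these events. As for the overall shape, the path runs in two stages through a single transition state, with no minimum between them.

Last comes the height of the climb. The path's own top corresponds to a barrier in electronic energy above the minimum at the reactant end of the path at B3LYP-D3(BJ)/def2-SVP in the gas phase that comes to 79.7 kcal/mol. On the same geometries, the second method yields a barrier in electronic energy above the minimum at the reactant end of the path at ωB97M-V/def2-TZVP//B3LYP-D3(BJ)/def2-SVP in the gas phase that comes to 86.4 kcal/mol.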